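`CC(C)(C)[C:4]1=[C:2](C(F)(F)F)[C:9](=[O:8])[C:5](=[O:3])[O:6]1>>CC(C)(C)[C:4]([C:2](C(F)(F)F)=[C:9]=[O:8])=[O:6].[C-:5]#[O+:3]`

`CC(C)(C)[C:4]1=[C:2](c2ccco2)[C:9](=[O:8])[C:5](=[O:3])[O:6]1>>CC(C)(C)[C:4]([C:2](c1ccco1)=[C:9]=[O:8])=[O:6].[C-:5]#[O+:3]`

As drawn, from left to right, either reaction is a loss of carbon monoxide from a furan-2,3-dione to an alpha-oxoketene.

What stays the same in both reactions is the ring and the tert-butyl group on it. Each starting material is a five-membered ring of four carbons and one oxygen, with two neighbouring carbonyl groups and one carbon-carbon double bond. In the trifluoromethyl member and the 2-furyl member alike, O6 is the ring oxygen. C5 and C9 are the carbonyl carbons, carrying O3 and O8, and C5 is bonded to O6 and to C9. C4 holds the tert-butyl group and is double-bonded to C2.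

Two bonds break, O6-C5 and C5-C9, and no link forms between atoms that were apart. The ring opens at those two places. O6-C4 rises to a double bond, which makes a ketone on the carbon holding the tert-butyl group. C2-C4 drops to a single bond, C9-C2 rises to a double bond, and C5-O3 rises to a triple bond.

The one group that differs stands on C2: a trifluoromethyl group in the trifluoromethyl member, and in the 2-furyl member a furan ring joined through the carbon beside its oxygen. C2 is at neither end of a breaking bond. It is next to C9, which is one end of C5-C9.

The products of each reaction are carbon monoxide, made of C5 and O3, and an open-chain alpha-oxoketene bearing the varied group on C2.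

The geometries come from the gas phase for both media; the barriers are told in electronic energy, all of them at B3LYP-D3(BJ)/def2-SVP; a barrier means, for both members, the height above the reactant at its lowest located minimum; at 1.0 kcal/mol or less a gap counts as too close to call.

In the gas phase one finds a barrier of 33.4 kcal/mol for the trifluoromethyl member and of 34.8 kcal/mol for the 2-furyl member; the trifluoromethyl member's is the lower by 1.4 kcal/mol.

The trifluoromethyl member comes to a barrier of 37.1 kcal/mol in a conductor-like polarizable continuum model of acetonitrile, the 2-furyl member to one of 37.0 kcal/mol; the gap, 0.1 kcal/mol, is too close to call.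

Going from the gas phase to the conductor-like model of acetonitrile, the barrier of the trifluoromethyl member moves by +3.7 kcal/mol, that of the 2-furyl member by +2.2 kcal/mol: the gap (the 2-furyl member's barrier less the trifluoromethyl member's) goes from +1.4 kcal/mol to -0.1 kcal/mol and so moves by 1.5 kcal/mol.

For the 345 pairs counted in this class, which 238 reactions make up, a gap moves by 0.4 kcal/mol in the median where a barrier moves by 3.0 kcal/mol (sizes alone), and by 0.9 kcal/mol or less in eight pairs of ten; among the 196 pairs with a called gap in the gas phase the order is the same in the conductor-like model of acetonitrile for 183, the other way round for none and too close to call for 13; this pair is among those counted.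

Should a further pair of this class come up, take the gap in the gas phase as the estimate of the gap in the conductor-like model of acetonitrile, usually to within 0.9 kcal/mol; a barrier by itself moves by 3.0 kcal/mol in the median, at least twice as far as a gap (0.4 kcal/mol); these numbers leave aside how near the continuum model comes to the truth.

This pair's own move of the gap, 1.5 kcal/mol, lies beyond the 0.9 kcal/mol of eight in ten; the trifluoromethyl member has the lower barrier in the gas phase; in the conductor-like model of acetonitrile the two are too close to call.

How often such an estimate holds was counted on some computed cases of the class; for further cases it may hold less often.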